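`Br/[CH:1]=[CH:6]/[CH:7]=[CH2:9].O=C1C[C:8](=[CH2:4])C(=O)O1`

The ring of six atoms in which the bonds change runs through C1, C6, C7, C9, C8 and C4 in `Br/[CH:1]=[CH:6]/[CH:7]=[CH2:9].O=C1C[C:8](=[CH2:4])C(=O)O1>>O=C1C[C@:8]2(C(=O)O1)[CH2:9][CH:7]=[CH:6][C@H:1](Br)[CH2:4]2`. The diene is an open chain of four carbons with double bonds at C6-C1 and C9-C7, joined by the single bond C7-C6. Bromine and one hydrogen sit on C1, and C9 is a methylene end. The dienophile is itaconic anhydride, a five-membered ring of two carbonyl carbons linked through an oxygen, a ring methylene and C8. C8 lies between that methylene and one of the carbonyl carbons, and it carries the methylene carbon C4 through the double bond C8-C4. On the exo path taken here, C9-C8 and C1-C4 form as new bonds; C9-C7, C6-C1 and C8-C4 each drop to a single bond, and C7-C6 rises to a double bond. The product has a new six-membered carbon ring that shares C8 with the anhydride ring. C8 now bears four carbons, and C1 bears bromine, hydrogen and two ring carbons.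

For this reaction's class there is a card (a summary in numbers, counted over reactions of one class), made from 50 reactions that we computed ourselves; as drawn, each is a Diels-Alder reaction; all of them pair itaconic anhydride or a monosubstituted alkene with a 1-substituted or 2-substituted open-chain diene, or a 1,1-disubstituted alkene with a 2-substituted one; the card takes, of each reaction, the path that puts the dienophile's carbonyl group on its double bond exo (away from the diene's inner carbons) and places the carbon that bears it 1,3 to the diene's substituted carbon on the new ring. The setting: electronic energy, ωB97M-V/def2-TZVP//B3LYP-D3(BJ)/def2-SVP, the gas phase; a barrier is measured from the separated molecules. Eight of ten barriers of the card lie between 15.3 kcal/mol and 22.0 kcal/mol; the median is 16.7 kcal/mol. For a member left out, the estimate by the others' median lies 2.0 kcal/mol from its calculated barrier on the mean; it comes within two kcal/mol for 72% of the members. The other members' median gives this reaction 16.7 kcal/mol. The calculation on this reaction itself puts the barrier at 17.2 kcal/mol. Of the card's barriers eight in ten fill a range, and this one lies inside it. At 0.5 kcal/mol too low, the estimate's miss is smaller than the card's mean error of 2.0 kcal/mol. The two forming bonds go by length on the card: the shorter of each reaction with the shorter ones, the longer with the longer; at the saddle point, the shorter forming bond (C1-C4 here) spans 2.05 Å to 2.13 Å over the card's middle eight tenths, is estimated at 2.10 Å and calculated at 2.12 Å; the longer forming bond (C9-C8 here) spans 2.39 Å to 2.50 Å over the card's middle eight tenths, is estimated at 2.46 Å and calculated at 2.41 Å.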